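`CN(C)[C:2](=[CH2:6])[O:5][CH2:1]/[CH:9]=[CH:7]/Cl`

The bonds change in a ring of six atoms at the saddle point: C6, C2, O5, C1, C9 and C7, in a chair shape. The reactant is `CN(C)[C:2](=[CH2:6])[O:5][CH2:1]/[CH:9]=[CH:7]/Cl`. In it O5 links C2 to the methylene C1, C2 carries a dimethylamino group and the terminal methylene C6, and C7 carries the chlorine.

Which bonds must change to reach `CN(C)[C:2]([CH2:6][C@H:7](Cl)[CH:9]=[CH2:1])=[O:5]`? C6-C7 forms and O5-C1 breaks. C2-O5 rises to a double bond and C1-C9 rises to a double bond. C6-C2 drops to a single bond and C9-C7 drops to a single bond. The product is an amide with a vinyl group on the carbon that bears chlorine.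

How high is the saddle point of this step? Before any energy a convention is needed: the level is B3LYP-D3(BJ)/def2-SVP in the gas phase and the energies are given in electronic energy, unless something else is named; a barrier is counted from the reactant at its lowest located minimum. The chair saddle point then comes with a barrier of 20.6 kcal/mol in electronic energy above the reactant at its lowest located minimum at B3LYP-D3(BJ)/def2-SVP in the gas phase.

Where does the product lie against the reactant? The optimised minima yield a reaction energy in electronic energy between the separate, relaxed molecules of the two sides at B3LYP-D3(BJ)/def2-SVP in the gas phase that comes to -34.1 kcal/mol.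

What does the next level give on the same set of optimised structures? A single point at each structure leads to a barrier of 25.4 kcal/mol in electronic energy above the reactant at its lowest located minimum at M06-2X/6-31G(d)//B3LYP-D3(BJ)/def2-SVP in the gas phase. As for the shift, in electronic energy in the gas phase, the change from B3LYP-D3(BJ)/def2-SVP to M06-2X/6-31G(d)//B3LYP-D3(BJ)/def2-SVP raises the barrier, counted from the reactant at its lowest located minimum, by 4.8 kcal/mol. For the two sides of the step the result is a reaction energy in electronic energy between the separate, relaxed molecules of the two sides at M06-2X/6-31G(d)//B3LYP-D3(BJ)/def2-SVP in the gas phase that comes to -33.5 kcal/mol.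

And the third level? For the two sides the calculation finds a reaction energy in electronic energy between the separate, relaxed molecules of the two sides at ωB97X-D/def2-SVP//B3LYP-D3(BJ)/def2-SVP in the gas phase that comes to -35.4 kcal/mol. The saddle point has a barrier of 27.0 kcal/mol in electronic energy above the reactant at its lowest located minimum at ωB97X-D/def2-SVP//B3LYP-D3(BJ)/def2-SVP in the gas phase. Against the level of the geometries, in electronic energy in the gas phase, the change from B3LYP-D3(BJ)/def2-SVP to ωB97X-D/def2-SVP//B3LYP-D3(BJ)/def2-SVP raises the barrier, counted from the reactant at its lowest located minimum, by 6.4 kcal/mol.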